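`CC(C)(C)/[CH:6]=[CH:4]\[CH2:2][N:1]=[N+:7]=[N-:3]>>CC(C)(C)[C@H:6]([CH:4]=[CH2:2])[N:3]=[N+:7]=[N-:1]`

`N#Cc1ccc(/[CH:6]=[CH:4]\[CH2:2][N:1]=[N+:7]=[N-:3])cc1>>N#Cc1ccc([C@H:6]([CH:4]=[CH2:2])[N:3]=[N+:7]=[N-:1])cc1`

Taken from left to right as drawn, each of the two reactions is a [3,3]-sigmatropic shift of an allylic azide (Winstein rearrangement).

What stays the same in both reactions is the reacting core: the three nitrogens N1, N7 and N3 of the azide and the three carbons C2, C4 and C6 of the allyl unit. On the left-hand side of each reaction the azide is bonded through N1 to the methylene carbon C2, N3 is its free end, and the carbon-carbon double bond lies between C4 and C6. On the right-hand side the azide is bonded through N3 to C6, N1 is its free end, and C2 is the methylene end of a terminal vinyl group. The right-hand side has the new bond N3-C6, and N1-C2 is lost. C2-C4 rises to a double bond, and C4-C6 drops to a single bond. The one group that is changed sits on C6, an atom whose bonds change, on both sides of each reaction. On the left-hand side C6 is a carbon of the double bond; on the right-hand side it is the carbon that carries the azide. In the tert-butyl member the quaternary carbon of the group is bonded to C6. In the 4-cyanophenyl member a carbon of the benzene ring is bonded to C6, and the cyano group stands on the ring carbon para to that attachment.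

Which member has the lower, that is the more negative, reaction energy is said only for differences above 1.0 kcal/mol; right-hand side less left-hand side, taken between the reactant and the product, each at its lowest located minimum: that is either member's reaction energy; what is compared throughout is the electronic reaction energy in the gas phase; reactants and products keep the structures optimised at B3LYP-D3(BJ)/def2-SVP, at whichever level their energy is computed.

The tert-butyl member has a reaction energy of -2.6 kcal/mol at B3LYP/def2-SVP, the 4-cyanophenyl member one of 3.0 kcal/mol: a difference of 5.6 kcal/mol, and the tert-butyl member lies lower.

At B3LYP-D3(BJ)/def2-SVP the tert-butyl member shows a reaction energy of -3.2 kcal/mol, the 4-cyanophenyl member one of 2.7 kcal/mol; the tert-butyl member's reaction energy is the lower of the two, by 5.9 kcal/mol.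

The 4-cyanophenyl member's reaction energy less the tert-butyl member's equals the energy of an exchange on paper, in which the 4-cyanophenyl member's reaction runs forwards and the tert-butyl member's backwards.

From B3LYP/def2-SVP to B3LYP-D3(BJ)/def2-SVP, -0.6 kcal/mol is the shift of the tert-butyl member's reaction energy and -0.3 kcal/mol that of the 4-cyanophenyl member's: the difference goes from +5.6 kcal/mol to +5.9 kcal/mol, a change of 0.3 kcal/mol.

For 107 counted pairs from 83 reactions of the class, 0.4 kcal/mol is the median size of a difference's change, 0.6 kcal/mol that of a reaction energy's shift; in eight pairs out of ten the change is 0.9 kcal/mol or less; 82 pairs can be ranked at B3LYP/def2-SVP, and at B3LYP-D3(BJ)/def2-SVP the ranking is unchanged in 78, reversed in 1 and lost, as too close, in 3; this pair was itself counted for the class.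

Looking ahead to the next pair of this class, no correction is applied: the difference at B3LYP/def2-SVP is taken over at B3LYP-D3(BJ)/def2-SVP, and eight times out of ten that misses by 0.9 kcal/mol or less; of the 82 ranked pairs the ranking survives in 78; a difference changes by 0.4 kcal/mol in the median, a reaction energy on its own shifts by 0.6 kcal/mol: more, though not twice as much; the accuracy of either level is not what these counts test.

This pair: a change of 0.3 kcal/mol in the difference, within the 0.9 kcal/mol that covers eight pairs in ten; and the tert-butyl member keeps the lower reaction energy from B3LYP/def2-SVP to B3LYP-D3(BJ)/def2-SVP.

How often such an estimate holds was counted on some computed cases of the class; for further cases it may hold less often.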